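Student: Which bonds change when this sulfinate rearranges, and what barrier goes with the step?

Tutor: Let us take it slowly and begin with the groups at the reacting atoms in `CCO[C:9](=[CH2:7])[CH2:3][O:1][S@:6](=O)c1ccccc1>>CCO[C:9]([CH2:7][S:6](=O)(c1ccccc1)=[O:1])=[CH2:3]`: sulfur S6 carries a phenyl ring and a doubly bonded oxygen, and C9 carries an ethoxy group. The step drawn here, read from left to right, is a [2,3] rearrangement of an allyl sulfinate to an allyl sulfone.

The reactant `[CH2:7]=[C:9]([CH2:3][O:1][S@:6](=O)c1ccccc1)OCC` is a sulfinate ester. Its chain reads from S6 through O1 to the methylene carbon C3, on to C9, and along a double bond to the methylene end C7. S6 is drawn as a stereocentre and has three bonded neighbours: O1, the doubly bonded oxygen and the phenyl ring. The product `[CH2:3]=[C:9]([CH2:7][S:6](=O)(=[O:1])c1ccccc1)OCC` is a sulfone, with four neighbours on S6: two doubly bonded oxygens, the phenyl ring and C7. Its sulfur carries no stereo mark.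

Now take the bonds one at a time. C3-O1 breaks. C7-S6 forms, a new bond from the sulfur to the terminal alkene carbon. O1-S6 rises to a double bond, and this gives the sulfone its second doubly bonded oxygen. C7-C9 drops to a single bond. C9-C3 rises to a double bond, with C3 as the new methylene end. At the saddle point, C3, O1, S6, C7 and C9 form a ring of five atoms.

Every barrier is taken from the reactant at its lowest located minimum; all barriers rest on electronic energies from B3LYP-D3(BJ)/def2-SVP; nothing was optimised in a solvent model: the gas-phase geometries are kept, and the energy in such a model is computed on them as they are. In the gas phase this step's barrier is 41.3 kcal/mol; in a conductor-like polarizable continuum model of toluene it is 39.6 kcal/mol: a change of -1.7 kcal/mol. Across the 98 steps counted in this class, eight of ten shifts lie from -2.4 kcal/mol to -1.4 kcal/mol, around a median of -1.7 kcal/mol; this step is not one of the counted; it lies within that span. For a further step that belongs to this class, take 1.7 kcal/mol off the value in the gas phase, and the result estimates that step's barrier in the conductor-like model of toluene; the margin that goes with the estimate is 0.7 kcal/mol, the span's greatest distance from the median; the margin is on the shift alone, not on how true the continuum model is. For the step at hand, 41.3 kcal/mol less 1.7 kcal/mol gives 39.6 kcal/mol, the very value computed in the conductor-like model of toluene, to the tenth; had nothing been taken off, 1.7 kcal/mol would lie between the two.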